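The first molecule is an open-chain diene whose two inner carbons bear a methyl and an ethyl group; the second is formaldehyde. The whole change reads `CC[C:7]([C:9](C)=[CH2:6])=[CH2:2].[CH2:5]=[O:4]>>CC[C:7]1=[C:9](C)[CH2:6][O:4][CH2:5][CH2:2]1`. The product is a six-membered ring that holds one oxygen and one carbon-carbon double bond. Two bonds form: C2-C5 and C6-O4.

As for the carbonyl partner and the diene, where the path begins, the two partners lie side by side in one complex.

Bond by bond, the Wiberg order (IAO basis, at B3LYP-D3(BJ)/def2-SVP) at the reactant end of the path, then at the transition state, then at the product end: C2-C5 0.02, 0.50, 1.00; C6-O4 0.00, 0.31, 0.98; C7-C9 1.03, 1.33, 1.82; C2-C7 1.87, 1.39, 1.01; C9-C6 1.89, 1.51, 1.00; C5-O4 1.97, 1.47, 0.97.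

C2-C5 joins the methylene end beside the ethyl-bearing carbon to the carbonyl carbon, and C6-O4 joins the other methylene end to the oxygen. In the calculation, at the transition state C2-C5, which forms, has gone through 49% of its change in bond order, the most among the bonds that form or break, and C6-O4, which forms, through 32%, the least.

A synchronicity of 1 would mean that the bonds that form or break (C2-C5 and C6-O4) have all gone through the same share of their change in bond order at the transition state; it is 0.79, and the bonds that only change their order are not counted in it.

The IAO charges on the labelled atoms, at B3LYP-D3(BJ)/def2-SVP, in e, again at the reactant end of the path, the transition state and the product end: C2 -0.31, -0.29, -0.26; C7 0.03, 0.06, -0.01; C9 0.02, -0.02, -0.03; C6 -0.30, -0.15, -0.04; C5 0.15, 0.04, -0.03; O4 -0.35, -0.45, -0.39.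

C6 is the terminal methylene carbon of the diene next to the carbon that carries the methyl group, and in the ring it sits beside the oxygen. The computed charges show that among the labelled atoms C6 has become more positive by 0.15 e on the way to the transition state, more than any other.

Added up over the changing bonds that end at one atom, the Wiberg orders at the reactant end of the path, at the transition state and at the product end come to: C6 (C6-O4 and C9-C6): 1.89, 1.82, 1.98, at the transition state neither lowest nor highest by as much as 0.10.

For the ring closure of diene and formaldehyde the calculation gives a barrier in electronic energy above the separated molecules at ωB97M-V/def2-TZVP//B3LYP-D3(BJ)/def2-SVP in the gas phase that comes to 22.6 kcal/mol.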